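In `C([C:3](=[CH2:2])C(=O)NCc1ccc(F)cc1F)C(NCc1c(cc(cc1)F)F)=O.C1CCC[CH:8]C1>>[C:3](CC(NCc1ccc(F)cc1F)=O)([CH2:2][CH:8]1CCCCC1)C(NCc1ccc(F)cc1F)=O`, C2 is the methylene end of the alkene and carries two hydrogens. Its neighbour C3 bears an amide carbonyl directly, and also a methylene arm carrying a second amide. Each amide nitrogen carries a difluorobenzyl group. C8 is the radical carbon of the cyclohexyl ring.

Which bonds change? C2-C8 forms and C2-C3 becomes single. The radical centre sits on C3 in the product. The step is an addition of a carbon radical at the methylene carbon of an alkene that bears a carbonyl group.

What should the structures alone suggest? The forecaster reasoned that a nucleophilic radical would attack the terminal carbon of an electron-poor alkene. It expected the cyclohexyl ring and the two amide arms to cost little at C2. The step should be clearly exothermic, with a carbon-carbon sigma bond in place of a pi bond and a stabilised radical on C3. That should point to an early transition state with a long forming bond. The forecaster judged the amide a weaker acceptor than an ester or a nitrile, so the polar match should be good but short of outstanding. The forecaster reasoned that soft modes between the two partners should stiffen at the transition state, and that this should add to the free energy barrier.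

How far have the bonds changed at the saddle point? The computed structure has a C2-C8 separation of 2.35 Å at the saddle point and a C2-C3 distance of 1.35 Å at the saddle point. The guess of 2.32 Å for C2-C8 came out 0.03 Å too short. The reactant shows C2-C3 of length 1.33 Å at the start of the path. The product shows C2-C8 at 1.55 Å at the path's product end and a C2-C3 distance of 1.49 Å at the product end of the path.

How large is the barrier? Barriers start from the complex of both partners, as gas-phase free energy (low modes after Grimme, at 298 K and 1 atm). Behind the geometries and energies stands a neural network potential, OrbMol v2. The calculation finds a barrier of 4.3 kcal/mol. The blind guess of 7.5 kcal/mol for the barrier was 3.2 kcal/mol too high. The barrier starts from a single conformer and arrangement of the partners, and a lower one may exist.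

Where does the step finish? It comes out with a -24.5 kcal/mol reaction energy from start to end of the path. The potential was fitted to ωB97M-V in def2-TZVPD.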